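Two bonds have to break in `Cc1ccc([C@@H:2]2[CH2:5][C:9](=O)[CH2:7]2)cc1>>Cc1ccc([CH:2]=[CH2:7])cc1.O=[C:9]=[CH2:5]`, C5-C2 and C7-C9, while C5-C9 and C2-C7 each rise to a double bond. The step drawn here, read from left to right, is a [2+2] cycloreversion of a cyclobutanone to a ketene and an alkene. The reactant is a cyclobutanone: a four-membered ring of carbon atoms that carries one ketone group and one aryl substituent. C9 is the carbonyl carbon, doubly bonded to its oxygen. C5 and C7 are methylene carbons, each bearing two hydrogens and each joining C9 to C2. C2 bears one hydrogen and a para-tolyl group, a benzene ring with a methyl group para to C2. The product side holds two separate molecules. One is the alkene para-methylstyrene, in which C2 is the carbon bearing the aryl group and one hydrogen, and C7 is the terminal methylene carbon. The other is ketene, with C5 as its methylene end and C9 as its central carbon, doubly bonded to C5 on one side and to oxygen on the other. No bond joins two atoms that were unbonded in the reactant. One set of geometries, optimised at B3LYP-D3(BJ)/def2-SVP, serves both levels; all energies are electronic energies in the gas phase; a reaction energy is the difference between the separate, relaxed molecules of the two sides. This step's reaction energy reads 23.7 kcal/mol at B3LYP-D3(BJ)/def2-SVP and 17.6 kcal/mol at B3LYP-D3(BJ)/def2-TZVP, a shift of -6.1 kcal/mol. Over 53 counted steps of this class, the shift has its median at -6.6 kcal/mol; -7.3 kcal/mol to -6.1 kcal/mol holds eight of ten; among those counted, this step lies at the upper end of that span. With a further step of this class in hand, its reaction energy at B3LYP-D3(BJ)/def2-SVP less 6.6 kcal/mol stands for the one at B3LYP-D3(BJ)/def2-TZVP, with a margin of 0.7 kcal/mol, that span's farthest reach from its median; the margin is on the shift between the two levels alone, not on how accurate either level is. This step by the rule: 23.7 kcal/mol less 6.6 kcal/mol comes to 17.1 kcal/mol; the value computed at B3LYP-D3(BJ)/def2-TZVP is 17.6 kcal/mol; 0.5 kcal/mol apart, inside the margin. This step's reaction energy is better taken from ωB97M-V/def2-TZVP, which on the same geometries gives +24.6 kcal/mol.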